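I start with the ring of atoms in which the bonds change, and for that I need the reaction as drawn: `CC(=O)O/[CH:3]=[CH:9]/[CH:1]=[CH2:7].C[C:4](C)=[CH:8][N+](=O)[O-]>>CC(=O)O[C@H:3]1[CH:9]=[CH:1][CH2:7][C@H:8]([N+](=O)[O-])[C:4]1(C)C`. At the saddle point the reacting atoms form a ring of six atoms: C3, C9, C1, C7, C8 and C4. The shape there is exo. The step drawn here, read from left to right, is a Diels-Alder reaction.

Now I read the atoms one by one. C3 carries the acetate oxygen. C7 is the methylene end of the chain. C8 carries the nitro group. C4 carries two methyl groups. C7-C8 forms. C3-C4 forms. So two bonds form and a ring closes. C7-C1 drops to a single bond. C9-C3 drops to a single bond. C8-C4 drops to a single bond. C1-C9 rises to a double bond.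

That settles the drawing. Now the geometry. The saddle point and the minima on both sides were optimised at B3LYP-D3(BJ)/def2-SVP. Every other level I use is a single point on those geometries. Two questions are open. How high is the barrier? And how far does that number differ from level to level?

The level is B3LYP-D3(BJ)/def2-SVP in the gas phase, the energies are given in electronic energy and a barrier is counted from the separated molecules, unless something else is named. For this step the calculation gives a barrier that comes to 13.9 kcal/mol in electronic energy above the separated molecules at B3LYP-D3(BJ)/def2-SVP in the gas phase. The whole step carries a reaction energy that comes to -44.9 kcal/mol in electronic energy between the separate, relaxed molecules of the two sides at B3LYP-D3(BJ)/def2-SVP in the gas phase.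

I take the next level, M06-2X/6-31G(d). Here I write down a barrier that comes to 15.6 kcal/mol in electronic energy above the separated molecules at M06-2X/6-31G(d)//B3LYP-D3(BJ)/def2-SVP in the gas phase. Beside it stands a reaction energy that comes to -51.7 kcal/mol in electronic energy between the separate, relaxed molecules of the two sides at M06-2X/6-31G(d)//B3LYP-D3(BJ)/def2-SVP in the gas phase. What is the shift for the barrier? In electronic energy in the gas phase, the change from B3LYP-D3(BJ)/def2-SVP to M06-2X/6-31G(d)//B3LYP-D3(BJ)/def2-SVP raises the barrier, counted from the separated molecules, by 1.7 kcal/mol.

One level remains, ωB97X-D/6-311+G(d,p). I note a barrier that comes to 20.2 kcal/mol in electronic energy above the separated molecules at ωB97X-D/6-311+G(d,p)//B3LYP-D3(BJ)/def2-SVP in the gas phase. For the whole step I note a reaction energy that comes to -48.6 kcal/mol in electronic energy between the separate, relaxed molecules of the two sides at ωB97X-D/6-311+G(d,p)//B3LYP-D3(BJ)/def2-SVP in the gas phase. And the shift for the barrier here? In electronic energy in the gas phase, the change from B3LYP-D3(BJ)/def2-SVP to ωB97X-D/6-311+G(d,p)//B3LYP-D3(BJ)/def2-SVP raises the barrier, counted from the separated molecules, by 6.3 kcal/mol.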